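A: The bonds to account for stand in `c1([c:4]c(c(cc1Oc1ccc(C(F)(F)F)cc1)C(C)C)N(C(=O)c1c(O)nn2c1cccc2)C[CH:6]=[CH2:1])C>>FC(F)(F)c1ccc(cc1)Oc1cc(c2N(C[CH:6][CH2:1][c:4]2c1C)C(=O)c1c(nn2ccccc12)O)C(C)C`. C1-C4 forms as a new bond, and C1-C6 becomes a single bond; no bond is drawn as breaking.

B: What sits on the reacting atoms?

A: C4 is the radical carbon of the arene, flanked by the ring carbon bearing the amide nitrogen and the ring carbon bearing the methyl group. C1 is the terminal methylene of the allyl group. C6 is the inner carbon of that group, joined to the methylene on the nitrogen.

B: And where is the radical centre in the product?

A: As drawn, it stands on C6, and C1 is a ring methylene bonded to C4.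

In kind, the step is a closure of a six-membered ring by an aryl radical at an allyl group.

B: How far apart are C1 and C4 in the transition structure, and how long is C1-C6 there?

A: The computed structure shows a C1-C4 distance of 2.35 Å in the transition state, beside C1-C6 of length 1.34 Å in the transition state.

B: What are the matching distances on either side?

A: The reactant has C1-C6 at 1.32 Å at the path's reactant end. The product has C1-C4 at 1.51 Å at the path's end and a C1-C6 distance of 1.49 Å at the end of the path.

B: How high is the climb?

A: For the energies, note that energies are gas-phase free energy (Grimme's treatment of low modes, 1 atm and 298 K), measured from the path's first minimum. Behind the energies and structures stands a neural network potential, OrbMol v2. The step has a barrier that comes to 4.3 kcal/mol. The barrier rests on one initial conformer.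

B: And the balance of the step?

A: The computation yields a -37.1 kcal/mol reaction energy between the two end minima. The potential stands in for ωB97M-V with def2-TZVPD.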